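A: Start with what sits on the reacting atoms in `C[O:2]/[C:3](C)=N\[CH:1]=[C:8](/C)O>>C[O:2][C:8](C)(O)[CH:1]1N=[C:3]1C`. C3 carries a methyl group and the methoxy oxygen O2, and it is doubly bonded to the nitrogen. That nitrogen leads on to C1, a carbon with one hydrogen, which is doubly bonded to C8. C8 bears a methyl group and a hydroxyl group.

B: Which bonds must change?

A: C3-C1 forms and closes a three-membered ring with the nitrogen. C3-O2 breaks, C8-O2 forms, and C8-C1 drops to a single bond. As drawn, the methoxy group ends up on C8, beside the hydroxyl group.

B: What would one expect from the structures alone?

A: The forecaster reasoned that C1 would be the nucleophilic end of the enol and C3 the electrophilic end. It reasoned that attack of C1 on C3 would push electron density onto the nitrogen and loosen C3-O2. C8 should then carry positive character that its hydroxyl group would stabilise, and only then would O2 find a good acceptor there. So C3-O2 was expected to change before C8-O2. The forecaster pictured two stages through one transition state, with the ring built in the first and C8-O2 completed in the second.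

B: Where would that transition state sit?

A: The forecaster argued that the ring would be complete only at a late stage, so a late transition state was expected. The forecaster expected charge separation in the migration and the building of the ring to decide the height of the barrier.

B: Now the calculation. What are its terms?

A: Unless something else is named, an energy here is an electronic energy at B3LYP-D3(BJ)/def2-SVP in the gas phase, and a barrier is counted from the minimum at the reactant end of the path. By bond order is meant the Wiberg bond order in the IAO basis.

B: Where do C3-C1, C8-O2 and C3-O2 stand on the climb?

A: At 26% of the stretch of the path in which the bonds change the electronic energy at B3LYP-D3(BJ)/def2-SVP in the gas phase is 64.8 kcal/mol above the minimum at the reactant end of the path, with C3-C1 at 1.68 Å (bond order 0.52), C8-O2 at 2.56 Å (0.01), C3-O2 at 1.44 Å (0.90).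

B: Where does the transition state lie?

A: The transition state lies at 50% of the stretch of the path in which the bonds change. As for its character, the blind forecast that the transition state would be late does not hold: judged by how far the bond changes have come, the transition state is central.

B: How high is that saddle?

A: The calculation gives a 73.6 kcal/mol barrier in electronic energy above the minimum at the reactant end of the path at B3LYP-D3(BJ)/def2-SVP in the gas phase. Beside it stands a 71.6 kcal/mol barrier in electronic energy above the minimum at the reactant end of the path at ωB97M-V/def2-TZVP//B3LYP-D3(BJ)/def2-SVP in the gas phase. The blind forecast of 50.0 kcal/mol for the barrier in electronic energy above the minimum at the reactant end of the path at B3LYP-D3(BJ)/def2-SVP in the gas phase was 23.6 kcal/mol too low.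

B: Do C3-C1 and the two carbon-oxygen bonds change together or one after the other?

A: Along the path C3-C1 changes before C3-O2, and along the path C8-O2 lags behind C3-C1. The blind forecast that C3-O2 would change before C8-O2 along the path has the numbers leaning for it: the bond orders put C3-O2 ahead, though the lead is not wide enough on every measure for a firm call. On the shape of the path, the forecast that the path would run in two stages does not hold: the path runs in one stage.

B: And C8-O2 and C3-O2 past the saddle?

A: At 98% of the stretch of the path in which the bonds change the electronic energy at B3LYP-D3(BJ)/def2-SVP in the gas phase is 35.0 kcal/mol above the minimum at the reactant end of the path, with C3-C1 at 1.45 Å (bond order 0.96), C8-O2 at 1.56 Å (0.81), C3-O2 at 2.32 Å (0.05). The point at 98% of that stretch is not the path's end: its energy stands 15.4 kcal/mol above the minimum at the product end of the path. The calculation finds a reaction energy in electronic energy between the minima at the two ends of the path at B3LYP-D3(BJ)/def2-SVP in the gas phase that comes to 19.6 kcal/mol.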